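Start with the structures as drawn: `C/[CH:6]=[CH:9]/COC/[CH:4]=[CH:3]/[CH:2]=[CH:7]/Cl>>C[C@@H:6]1[C@H:9]2COC[C@@H:4]2[CH:3]=[CH:2][C@@H:7]1Cl`. What sits on the reacting atoms? C7 carries a chlorine and C6 a methyl group. C9 and C4 each carry a methylene group, and those two methylene groups are joined through one oxygen, so a chain of three atoms links C9 to C4. Which bonds change? C4-C9 forms and C7-C6 forms, so two new bonds close. C4-C3, C2-C7 and C9-C6 each drop to a single bond, and C3-C2 rises to a double bond. What do you get? A six-membered ring of carbon atoms, fused to a five-membered ring that contains the oxygen. The step drawn here, read from left to right, is an intramolecular Diels-Alder reaction.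

Where does the geometry come from? The saddle point and the minima on both sides were optimised at B3LYP-D3(BJ)/def2-SVP, and the ring fusion at that saddle point is trans. Every other level you meet here is a single point on those geometries. Two questions lie open: how high is the barrier, and how far does its number differ from level to level?

Energies are given in electronic energy at B3LYP-D3(BJ)/def2-SVP in the gas phase and a barrier is counted from the reactant at its lowest located minimum, unless something else is named. For this step the calculation gives a barrier that comes to 23.6 kcal/mol in electronic energy above the reactant at its lowest located minimum at B3LYP-D3(BJ)/def2-SVP in the gas phase. From end to end, the step comes with a -32.4 kcal/mol reaction energy in electronic energy between the reactant and the product, each at its lowest located minimum at B3LYP-D3(BJ)/def2-SVP in the gas phase.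

Which level do we take up now? Stay with the basis set and turn to B3LYP/def2-SVP. On those geometries it yields a barrier that comes to 32.0 kcal/mol in electronic energy above the reactant at its lowest located minimum at B3LYP/def2-SVP//B3LYP-D3(BJ)/def2-SVP in the gas phase. For the whole step, you have a -24.7 kcal/mol reaction energy in electronic energy between the reactant and the product, each at its lowest located minimum at B3LYP/def2-SVP//B3LYP-D3(BJ)/def2-SVP in the gas phase. With B3LYP-D3(BJ)/def2-SVP as the reference, B3LYP/def2-SVP//B3LYP-D3(BJ)/def2-SVP gives a barrier, counted from the reactant at its lowest located minimum, that is 8.4 kcal/mol higher, in electronic energy in the gas phase.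

Now the basis set changes, and the level is B3LYP-D3(BJ)/def2-TZVP. Here you find a barrier that comes to 26.4 kcal/mol in electronic energy above the reactant at its lowest located minimum at B3LYP-D3(BJ)/def2-TZVP//B3LYP-D3(BJ)/def2-SVP in the gas phase. And the reaction energy? The answer is a -26.3 kcal/mol reaction energy in electronic energy between the reactant and the product, each at its lowest located minimum at B3LYP-D3(BJ)/def2-TZVP//B3LYP-D3(BJ)/def2-SVP in the gas phase. With B3LYP-D3(BJ)/def2-SVP as the reference, B3LYP-D3(BJ)/def2-TZVP//B3LYP-D3(BJ)/def2-SVP gives a barrier, counted from the reactant at its lowest located minimum, that is 2.8 kcal/mol higher, in electronic energy in the gas phase.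

What about a different functional with a different basis set? Take M06-2X/6-311+G(d,p). On the same geometries it yields a barrier that comes to 26.7 kcal/mol in electronic energy above the reactant at its lowest located minimum at M06-2X/6-311+G(d,p)//B3LYP-D3(BJ)/def2-SVP in the gas phase. Over the whole step, you have a -35.2 kcal/mol reaction energy in electronic energy between the reactant and the product, each at its lowest located minimum at M06-2X/6-311+G(d,p)//B3LYP-D3(BJ)/def2-SVP in the gas phase. With B3LYP-D3(BJ)/def2-SVP as the reference, M06-2X/6-311+G(d,p)//B3LYP-D3(BJ)/def2-SVP gives a barrier, counted from the reactant at its lowest located minimum, that is 3.1 kcal/mol higher, in electronic energy in the gas phase.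

One level remains, ωB97M-V/def2-TZVP. On those geometries it yields a barrier that comes to 28.5 kcal/mol in electronic energy above the reactant at its lowest located minimum at ωB97M-V/def2-TZVP//B3LYP-D3(BJ)/def2-SVP in the gas phase. For the whole step, you have a -35.9 kcal/mol reaction energy in electronic energy between the reactant and the product, each at its lowest located minimum at ωB97M-V/def2-TZVP//B3LYP-D3(BJ)/def2-SVP in the gas phase. With B3LYP-D3(BJ)/def2-SVP as the reference, ωB97M-V/def2-TZVP//B3LYP-D3(BJ)/def2-SVP gives a barrier, counted from the reactant at its lowest located minimum, that is 4.9 kcal/mol higher, in electronic energy in the gas phase.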